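Take `COc1ccc([C:2]#[N+:7][CH2-:9])cc1.[CH:8]#[CH:4]>>COc1ccc([C:2]2=[N:7][CH2:9][CH:4]=[CH:8]2)cc1`: you have to make C2-C8 and C9-C4, and the drawing marks no bond that has to break. The step drawn here, read from left to right, is a 1,3-dipolar cycloaddition of a nitrile ylide to an alkyne.

What does each molecule bring? The ylide `[CH2-:9][N+:7]#[C:2]c1ccc(OC)cc1` offers a chain of three atoms: C2, N7 and C9. C2 is triple-bonded to N7 and carries a para-methoxyphenyl group and no hydrogen. N7 bears the formal positive charge, and C9 is a methylene end with the formal negative charge. And the other molecule? It is acetylene, `[CH:8]#[CH:4]`, with a triple bond between C8 and C4 and one hydrogen on each of these carbons. Which end goes where? As drawn, C2 meets C8 and C9 meets C4.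

What do you get? The product `COc1ccc([C:2]2=[N:7][CH2:9][CH:4]=[CH:8]2)cc1` has a new five-membered ring of C2, N7, C9, C4 and C8, and it carries no formal charge. In it C8-C4 is a double bond, C2 is double-bonded to N7 and bears the aryl ring beside C8, and C9 is a neutral methylene carbon bonded to N7 and C4.

Geometries from B3LYP-D3(BJ)/def2-SVP; on them electronic energies in the gas phase, barriers from the separated molecules. At B3LYP-D3(BJ)/def2-SVP this step's barrier is 4.8 kcal/mol, at B3LYP-D3(BJ)/def2-TZVP 6.0 kcal/mol: a move by +1.2 kcal/mol. In its class the 415 steps computed alike have a median move of +1.6 kcal/mol; eight of ten are found in the span from +1.3 kcal/mol to +2.2 kcal/mol: this step lies under the lower end of that span. On a next step computed alike the B3LYP-D3(BJ)/def2-SVP barrier and the class's median together estimate the barrier that B3LYP-D3(BJ)/def2-TZVP would give, allowance 0.6 kcal/mol: it held in eight of ten or more of these steps. Left as it stands, this step's 4.8 kcal/mol at B3LYP-D3(BJ)/def2-SVP lies 1.2 kcal/mol from its barrier at B3LYP-D3(BJ)/def2-TZVP; with the median added the sum reads 6.4 kcal/mol and misses by 0.4 kcal/mol: within the allowance; the allowance is the greater distance from the median to an end of the span, so a step past the end nearer the median may still lie within it. The 415 steps counted include this step.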